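The bonds to be made and broken can be read from this drawing of the step: `O=c1o[cH:5][cH:6][cH:3][cH:1]1.C[C:9]#[C:4]C=O>>C[C:9]1=[C:4](C=O)[C@@H:5]2OC(=O)[C@H:1]1[CH:3]=[CH:6]2`. The step drawn here, read from left to right, is a Diels-Alder reaction of a 2-pyrone with an alkyne.

Two bonds form, C1-C9 and C4-C5, each between two carbons, and as drawn no bond breaks outright. The left side holds two molecules. One is the pyrone, a six-membered ring of five carbons and one oxygen, with a carbonyl group on the carbon next to that oxygen. Each of its other four ring carbons, C5, C6, C3 and C1, carries one hydrogen; C5 is the carbon bonded to the ring oxygen, and C1 is the carbon bonded to the carbonyl carbon. The other molecule is a short alkyne, with C4 and C9 joined by the triple bond, a methyl group on C9 and an aldehyde group on C4. The right side holds one molecule, a bridged bicycle. Its new six-membered carbon ring runs through C1, C9, C4, C5, C6 and C3, and the ring oxygen and carbonyl carbon of the former pyrone now form a bridge from C5 to C1. C4-C9 drops to a double bond. C1-C3 and C5-C6 each drop to a single bond, and C3-C6 rises to a double bond. C1 and C5 are now stereocentres, each bearing one hydrogen.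

The class is one in which two molecules become one; for both reaction energies the reactant side's energy is taken off the product side's: a difference between the separate, relaxed molecules of the two sides; the level is B3LYP-D3(BJ)/def2-SVP in the gas phase, for geometries and harmonic frequencies too; free energies are for ideal gases at 298.15 K, each species at 1 atm. The electronic reaction energy of this step, -40.8 kcal/mol, becomes -21.5 kcal/mol in free energy: the correction amounts to +19.3 kcal/mol. +16.4 kcal/mol is the entropy term by itself: two freely moving molecules have become one, which trades translation and rotation for vibration; beside the entropy term stands +2.9 kcal/mol of zero-point energy and thermal enthalpy. Whatever the class, over 22,021 computed steps in which two molecules become one, the largest with 28 non-hydrogen atoms, around a median of +18.1 kcal/mol, four in five of the corrections lie from +16.1 kcal/mol to +19.7 kcal/mol; for a similar step of a class not counted here: add 18.1 kcal/mol to its electronic reaction energy; margin 2.0 kcal/mol. That margin comes from the classes counted, most of them cycloadditions, and does not hold for every class: many steps that join two molecules add only about 15 kcal/mol. Set apart as this class, 389 counted steps show a median correction of +18.1 kcal/mol, with +16.6 kcal/mol to +18.9 kcal/mol for four in five; this step's own correction lies over that range. On a further step of the class the estimate of the reaction energy in free energy is its electronic reaction energy plus 18.1 kcal/mol, give or take 1.5 kcal/mol, as far as that range reaches from the median; the margins told here describe the correction's spread, not the reaction energy's accuracy. Worked on this step, the rule by the count of molecules gives -22.7 kcal/mol; computed: -21.5 kcal/mol; 1.2 kcal/mol apart, inside the count's margin of 2.0 kcal/mol. With the class known, -40.8 kcal/mol plus 18.1 kcal/mol comes to -22.7 kcal/mol, which leaves 1.2 kcal/mol to the computed -21.5 kcal/mol, inside the class's margin of 1.5 kcal/mol; on this step neither rule is the closer; since the class's margin is the longer side of the class's range, a step beyond the end nearer the median can still lie inside that margin.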